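Which groups sit on the reacting atoms of `O=[C:1]=[CH:2]F.FC[CH:9]=[O:7]>>O=[C:1]1[C@H:2](F)[C@H:9](CF)[O:7]1`? C2, the end carbon of the ketene, carries a fluorine and a hydrogen, and C1 next to it carries its own oxygen. C9, the carbonyl carbon of the aldehyde, carries a hydrogen and a fluoromethyl group, and O7 is the oxygen double-bonded to it. As drawn, from left to right, this step is a [2+2] cycloaddition of a ketene with a carbonyl compound to a beta-lactone.

What stands on each side? The left side holds two separate molecules, the ketene `O=C=CF` and the aldehyde `O=CCF`. The right side holds one molecule, the beta-lactone `O=C1O[C@@H](CF)[C@H]1F`, whose ring has four atoms.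

Which bonds are new, and which are gone? Two bonds form: C2-C9 links the end carbon of the ketene to the carbonyl carbon, and C1-O7 links the central ketene carbon to the aldehyde oxygen. C2-C1 drops to a single bond. C9-O7 drops to a single bond.

What does the drawing give the new ring at its carbons? C2 and C9 each stand as a stereocentre with a fixed configuration.

Both levels are run on one set of geometries, from B3LYP-D3(BJ)/def2-SVP; a reaction energy is the difference between the separate, relaxed molecules of the two sides; all energies are electronic energies in the gas phase. This step's reaction energy is -45.8 kcal/mol at B3LYP-D3(BJ)/def2-SVP and -38.3 kcal/mol at B3LYP-D3(BJ)/def2-TZVP: the reaction energy shifts by +7.5 kcal/mol. Over 383 counted steps of this class, the median shift is +6.3 kcal/mol, with eight of ten between +5.4 kcal/mol and +7.4 kcal/mol; this step is among those counted and lies over that span. For a further step of this class, its reaction energy at B3LYP-D3(BJ)/def2-SVP plus 6.3 kcal/mol stands for the one at B3LYP-D3(BJ)/def2-TZVP, with a margin of 1.1 kcal/mol, that span's farthest reach from its median; the margin tells how well the one level can stand in for the other in this class, not how accurate either is. Applied to this step, the rule turns -45.8 kcal/mol into -39.5 kcal/mol (plus 6.3 kcal/mol), where B3LYP-D3(BJ)/def2-TZVP gives -38.3 kcal/mol, a gap of 1.2 kcal/mol, outside the margin.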